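Groups on and next to the reacting atoms, straight from the drawing `O=c1o[cH:6][cH:7][c:1](-c2ccccc2)[cH:2]1.CO[C:3]#[CH:4]>>CO[C:3]1=[CH:4][C@@H:2]2C(=O)O[C@H:6]1[CH:7]=[C:1]2c1ccccc1`: C1 carries a phenyl group, C2 carries a hydrogen and is joined to the carbonyl carbon of the ring, C6 carries a hydrogen and is joined to the ring oxygen, and C7 carries a hydrogen and stands between C6 and C1. On the alkyne, C3 carries the methoxy group and C4 carries the terminal hydrogen. The step drawn here, read from left to right, is a Diels-Alder reaction of a 2-pyrone with an alkyne.

Note to self, keep the atoms straight. The ring of `O=c1[cH:2][c:1](-c2ccccc2)[cH:7][cH:6]o1` has six atoms: the carbonyl carbon, the ring oxygen, C6, C7, C1 and C2. Written with localised double bonds, it has them at C7-C6 and C2-C1, with C1-C7 as the single bond between them. The alkyne `[CH:4]#[C:3]OC` has its triple bond at C4-C3.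

Now the changes. Two bonds form: C2-C4 and C6-C3. The hydrogen-bearing end of the alkyne goes to C2, and the methoxy-bearing end goes to C6. No bond breaks in this step. C1-C7 rises to a double bond, while C2-C1 and C7-C6 each drop to a single bond. C4-C3 is triple in the alkyne and double in the product, and the methoxy group stays on C3.

The product `CO[C:3]1=[CH:4][C@@H:2]2C(=O)O[C@H:6]1[CH:7]=[C:1]2c1ccccc1` is bicyclic. C2 and C6 are the bridgeheads, and three bridges of two atoms each run between them: C4 and C3, then C1 and C7, then the carbonyl carbon and the ring oxygen. The ester link stays whole, and the phenyl group stays on C1. Each bridgehead keeps its one hydrogen. So C6 ends up with the ring oxygen on it and the methoxy-bearing C3 beside it, and C2 ends up with the carbonyl carbon on it and the phenyl-bearing C1 beside it.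

Counted from the complex of the two partners, the energies are electronic, at B3LYP-D3(BJ)/def2-SVP in the gas phase; how far a bond has come is measured by the share made of its change in Wiberg bond order from end to end of the path. 25.1 kcal/mol is the barrier, -40.4 kcal/mol the reaction energy. At the saddle point C2-C4 measures 2.30 Å (bond order 0.30) and C6-C3 measures 2.20 Å (bond order 0.31). The 157 steps of its class, computed alike, have a median of 33% for how far the two forming bonds have come at the saddle point, and eight of ten lie between 31% and 35%; here it is 31% on the mean: this step lies at the lower edge of that span, within a point of its end. Of these steps the half with a reaction energy of -31.9 kcal/mol or under has its saddle points at a median of 32%, the other half at 34%: in this class the bonds have come less far at the saddle points of the more downhill steps; this step is of the more downhill half. Three classes computed alike, in the order of their median reaction energies, each with that median and with the median of how far the bonds have come at its saddle points: a loss of carbon dioxide from a dioxazolone to an isocyanate (the Lossen type), 239 steps: -46.1 kcal/mol, 45%; this step's class, 157 steps: -31.9 kcal/mol, 33%; a retro-Diels-Alder loss of carbon dioxide from the bicyclic adduct of a 2-pyrone and an alkene, 59 steps: -8.5 kcal/mol, 54%. A next step of this step's class has 2 points to allow for around the class's median: eight of ten or more of its steps keep within that; less far the more downhill that next step is.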